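`COc1ccccc1[N+:5](=[CH2:3])[CH-:9]/[CH:6]=[CH:7]/C`

C3-C7 is the bond that has to be made in `COc1ccccc1[N+:5](=[CH2:3])[CH-:9]/[CH:6]=[CH:7]/C>>COc1ccccc1[N:5]1[CH2:3][C@@H:7](C)[CH:6]=[CH:9]1`. No bond has to break outright. N5-C3 drops to a single bond, C6-C7 drops to a single bond, and C9-C6 rises to a double bond.

The step drawn here, read from left to right, is a 1,5-electrocyclisation of a C-vinyl azomethine ylide.

What sits on the reacting atoms? C3 is a methylene end, bonded to N5 and two hydrogens. C7 bears a methyl group and stands at the end of the chain that runs from C9 through C6. N5 has a formal positive charge and carries the aromatic ring, whose methoxy group stands on the neighbouring ring carbon. C9 has the formal negative charge and is joined to N5 and C6. The two carbons C3 and C7 are linked through N5, C9 and C6, so a ring closes. The product holds a five-membered ring, and N5 and C9 are formally neutral in it.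

How far apart are C3 and C7 at the transition state? The optimised saddle point has a C3-C7 distance of 2.50 Å at the transition state. The product has a C3-C7 distance of 1.55 Å at the product end of the path.

How far has the new bond come at that point? The bond orders are of Wiberg's kind, in the IAO basis and the charges are IAO charges, at B3LYP-D3(BJ)/def2-SVP. The new bond shows a bond order of 0.42 for C3-C7 at the transition state, and C3-C7 has covered 31% of the way to its product bond order.

Where do the bonds of the chain stand at the same point? The saddle point shows a bond order of 1.25 for N5-C3, a bond order of 1.49 for C9-C6 and a bond order of 1.43 for C6-C7.

What do the two carbons that meet carry in charge? The calculation places -0.34 e on C3 at the reactant end of the path and -0.28 e on C3 at the transition state. The other end has -0.18 e on C7 at the reactant end of the path and -0.16 e on C7 at the transition state.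

Where does this saddle point lie between the two ends of the path? This is an early transition state, and along the path the bonds change in one stage.

How high is the climb, and where does the step end? Unless the sentence names something else, read every energy as free energy (harmonic, 1 M) at ωB97M-V/def2-TZVP on geometries from B3LYP-D3(BJ)/def2-SVP in the gas phase and every barrier as measured from the minimum at the reactant end of the path. The climb comes out as a 9.8 kcal/mol barrier in free energy (harmonic, 1 M) above the minimum at the reactant end of the path at ωB97M-V/def2-TZVP//B3LYP-D3(BJ)/def2-SVP in the gas phase. For the whole step, the calculation arrives at a reaction energy that comes to -43.3 kcal/mol in free energy (harmonic, 1 M) between the minima at the two ends of the path at ωB97M-V/def2-TZVP//B3LYP-D3(BJ)/def2-SVP in the gas phase.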